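`O[N:1]=[CH2:2].C[CH2:9][CH2:5]N`

Two bonds have to be made, C2-H5 and N1-H9, and two have to be given up: H5-C5 breaks and H9-C9 breaks. The hydrogen atoms H5 and H9 stand on neighbouring carbon atoms of the amine `C[CH2:9][CH2:5]N`, H5 on the carbon C5 that bears the amino group and H9 on C9 beside it. The oxime `O[N:1]=[CH2:2]` offers the two ends of its double bond to receive them, the methylene carbon C2 and the nitrogen N1 that carries the hydroxyl group. As drawn, C2-N1 drops to a single bond, and C5-C9 rises to a double bond. The products are the hydroxylamine `[CH3:2][NH:1]O` and the enamine `C/[CH:9]=[CH:5]/N`. At the saddle point the reacting atoms N1, C2, H5, C5, C9 and H9 form a ring of six atoms. Both hydrogen atoms change partners in the same step.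

How high does this saddle point lie above the two molecules, and how does the number depend on the level at which it is evaluated? A convention is needed for that: the level is B3LYP-D3(BJ)/def2-SVP in the gas phase and the energies are given in electronic energy, unless something else is named; a barrier is counted from the separated molecules. The saddle point and the minima on both sides were optimised at that level, and each further level is a single point on those structures. For the geometry's own level the calculation finds a barrier in electronic energy above the separated molecules at B3LYP-D3(BJ)/def2-SVP in the gas phase that comes to 37.2 kcal/mol. The balance of the step is a reaction energy of 6.5 kcal/mol in electronic energy between the separate, relaxed molecules of the two sides at B3LYP-D3(BJ)/def2-SVP in the gas phase.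

What does the next level give for the same two quantities? The single points yield a barrier in electronic energy above the separated molecules at M06-2X/def2-TZVP//B3LYP-D3(BJ)/def2-SVP in the gas phase that comes to 48.8 kcal/mol. In terms of the shift, set against B3LYP-D3(BJ)/def2-SVP, M06-2X/def2-TZVP//B3LYP-D3(BJ)/def2-SVP raises the barrier, counted from the separated molecules, by 11.5 kcal/mol, both in electronic energy in the gas phase. The two sides are then separated by a reaction energy of 6.0 kcal/mol in electronic energy between the separate, relaxed molecules of the two sides at M06-2X/def2-TZVP//B3LYP-D3(BJ)/def2-SVP in the gas phase.

The third level remains. Here the computed result is a barrier in electronic energy above the separated molecules at ωB97M-V/def2-TZVP//B3LYP-D3(BJ)/def2-SVP in the gas phase that comes to 49.6 kcal/mol. For the products it gives a reaction energy of 7.0 kcal/mol in electronic energy between the separate, relaxed molecules of the two sides at ωB97M-V/def2-TZVP//B3LYP-D3(BJ)/def2-SVP in the gas phase. As for its shift, set against B3LYP-D3(BJ)/def2-SVP, ωB97M-V/def2-TZVP//B3LYP-D3(BJ)/def2-SVP raises the barrier, counted from the separated molecules, by 12.4 kcal/mol, both in electronic energy in the gas phase.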